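The groups at the reacting atoms can be read straight off the drawn reaction, `COC[CH2:4][CH2:2][Se@@:7](C)=[O:8]>>COC[CH:4]=[CH2:2].C[Se:7][OH:8]`. As drawn, from left to right, this step is a selenoxide syn elimination. The reactant, `COC[CH2:4][CH2:2][Se@@:7](C)=[O:8]`, is an open chain of three carbons with a methoxy group at one end and selenium at the other. Selenium, Se7, carries three groups as drawn: a methyl group, the oxygen O8 through a double bond, and the methylene carbon C2. The drawing also marks Se7 as a stereocentre. C2 bears two hydrogens and links Se7 to C4. C4 is a methylene carbon too: it bears H4, a second hydrogen and a methoxymethyl group. O8 bears no hydrogen in the reactant.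

Five atoms take part in the change: H4, C4, C2, Se7 and O8. The bonds H4-C4 and C2-Se7 break, and the new bond H4-O8 forms. C4-C2 rises to a double bond, and Se7-O8 drops to a single bond. No bond changes at the methoxy oxygen or at the methyl group on Se7. At the saddle point the reacting atoms form a ring of five atoms.

The reactant gives two molecules. In `[CH2:2]=[CH:4]COC` the new double bond joins C4 and C2, leaving C2 as a terminal methylene and C4 with one hydrogen and the methoxymethyl group. In `C[Se:7][OH:8]` Se7 bears its methyl group and O8, which now carries the former H4.

On geometries from B3LYP-D3(BJ)/def2-SVP throughout: electronic energies in the gas phase, with barriers from the reactant at its lowest located minimum. At B3LYP/def2-SVP this step's barrier is 19.8 kcal/mol, at B3LYP-D3(BJ)/def2-SVP 20.7 kcal/mol: a move by +0.9 kcal/mol. Eight of ten of the 57 steps of its class computed alike show a move between +0.1 kcal/mol and +1.3 kcal/mol, with a median of +0.7 kcal/mol: this step lies inside that span. A next step of this class computed alike: its barrier at B3LYP/def2-SVP plus the class's median, give or take 0.6 kcal/mol, is what to expect at B3LYP-D3(BJ)/def2-SVP: it held in eight of ten or more of these steps. For this step the sum is 20.5 kcal/mol and the barrier at B3LYP-D3(BJ)/def2-SVP 20.7 kcal/mol: 0.2 kcal/mol apart, within the allowance; with nothing added the two barriers lie 0.9 kcal/mol apart; this step is one of the 57 steps counted.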